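Let us put the reactant on the board, `C[C:5](=O)[O:9][C:2](=O)[C:4](N)=O`, and read what sits where. C5 is the acetyl carbon: it carries a methyl group, a carbonyl oxygen, and the bridging oxygen O9. O9 ties C5 to C2, a carbonyl carbon with no other substituent than C4. C4 is the amide carbon, bearing the amino group and its own carbonyl oxygen. We have three carbonyl carbons in a row, with one oxygen bridge between two of them.

From this one molecule we draw a fork. Channel 2 is `C[C:5](=O)[O:9][C:2](=O)[C:4](N)=O>>C[C:5](=O)[C:4](N)=O.O=[C:2]=[O:9]`. In it C5-C4 forms, C2-C4 breaks and C5-O9 breaks, and C2 goes off with O9 as carbon dioxide. The reacting atoms form a ring of four atoms at the saddle point. Channel 1 is `C[C:5](=[O:7])[O:9][C:2](=[O:6])[C:4](N)=O>>[O+:6]#[C-:2].C[C:5]([O:7][C:4](N)=O)=[O:9]`. There C4-O7 forms, where O7 is the acetyl carbonyl oxygen, while C2-C4 breaks and C2-O9 breaks, and C2 goes off with O6 as carbon monoxide. Here the ring of reacting atoms counts five. Both channels share the breaking of C2-C4.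

What would one say from the structures alone? The forecaster reasoned that an oxygen lone pair attacking a carbonyl carbon in channel 1 would be a well matched interaction. It thought that channel 2 would ask an acyl carbon to act as nucleophile toward another carbonyl carbon in a tight four-centred arrangement. The forecaster argued that the release of carbon dioxide would arrive too late to help that transition state. The forecaster expected that channel 1 would have the clearly lower barrier.

Before any energy goes on the board, our convention: what follows is electronic energy at B3LYP-D3/TZVP in the gas phase wherever nothing else is named, with each barrier counted from the reactant as the data set optimised it on its own. The energies are the RGD1 data set's own, at B3LYP-D3/TZVP; the set assigned each saddle point to its reaction with a trained classifier and reports no path followed from any of them at a DFT level; bond orders and charges are ours, at B3LYP-D3(BJ)/def2-SVP on the data set's geometries. On the ranking, the blind forecast that channel 1 would have the lower barrier holds: the barrier in electronic energy at B3LYP-D3/TZVP in the gas phase (above the reactant as the data set optimised it on its own) on channel 2, 56.9 kcal/mol, is higher than that on channel 1, 47.5 kcal/mol. As for the size of the separation, the blind forecast of 14.0 kcal/mol for the gap by which channel 1 would lie below the other, both barriers taken in electronic energy at B3LYP-D3/TZVP in the gas phase (above the reactant as the data set optimised it on its own), came out 4.6 kcal/mol too large.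

Now we look at each saddle point in turn. A word on our yardstick: bond orders are Wiberg bond orders in the IAO basis, at B3LYP-D3(BJ)/def2-SVP on the data set's geometries. For channel 2 the optimised structure has 2.19 Å for C5-C4 and 1.95 Å for C2-C4 and 1.99 Å for C5-O9 at the transition state of channel 2. Among its three bonds, at the transition state of channel 2, C5-O9 is further along than C2-C4, and C2-C4 is further along than C5-C4 at the transition state of channel 2. For channel 1 we find 1.69 Å for C4-O7 and 1.79 Å for C2-C4 and 1.91 Å for C2-O9 at the transition state of channel 1. Within that ring, C4-O7 is further along than C2-C4 at the transition state of channel 1, and at the transition state of channel 1, C2-C4 is less advanced than C2-O9.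

We can now write the verdict under the fork: channel 1 has the lower barrier of the two channels told here, and the barrier in electronic energy at B3LYP-D3/TZVP in the gas phase (above the reactant as the data set optimised it on its own) of channel 2 lies 9.4 kcal/mol above that of channel 1.

What sets the two saddle points apart? On overall progress, the mean share of their change in bond order that the three forming and breaking bonds have made at the transition state of channel 1, 51%, and that at the transition state of channel 2, 51%, are about the same, and the transition state is central in both channels. On how evenly the bonds share the change, the synchronicity at the transition state of channel 1, 0.83, is larger than that at the transition state of channel 2, 0.76. On the product sides, the reaction energy in electronic energy at B3LYP-D3/TZVP in the gas phase (between the molecules of the two sides, each as the data set optimised it on its own) on channel 1, 7.0 kcal/mol, is higher than that on channel 2, -12.3 kcal/mol. The shared bond remains, and in the calculation C2-C4 at the transition state of channel 2, 1.95 Å, is longer than that bond at the transition state of channel 1, 1.79 Å. How does that distance go with the barrier?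

In this pair the lower barrier in electronic energy at B3LYP-D3/TZVP in the gas phase goes with the shorter C2-C4 distance at the transition state.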